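A: The structures are `CCC[NH2+:6][C@@](OC)(c1cc(C)c[n+]([O-])c1N)[O-:9].c1cc[nH:3][c:7](=[O:1])c1>>CCC[NH:6][C@@](OC)(c1cc(C)c[n+]([O-])c1N)[OH:9].c1cc[n:3][c:7]([OH:1])c1`. The forecaster thought of the pyridone as a shuttle with two working ends.

B: Read the drawing for me, then go on with that.

A: In the substrate one carbon bears N6, O9, a methoxy group and a ring. N6 carries H6 and a formal positive charge, and O9 carries a formal negative charge. The pyridone holds H3 on N3, and O1 sits on C7. O9-H3 and H6-O1 form, while N6-H6 and N3-H3 break. As drawn, the step is a proton relay through 2-pyridone that turns a zwitterionic tetrahedral adduct into the neutral one.

B: How did the forecaster picture the shuttle at work?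

A: The forecaster reasoned that N3 would give H3 to O9 while O1 would take H6 from N6. It expected the bridging pyridone to need little reorganization.

B: And what did it make of the charges?

A: It reasoned that the charges on N6 and O9, atoms bonded to the same carbon, would be poorly stabilized and that the alkoxide would be a very strong base. The forecaster expected their neutralization to release far more energy than the tautomerization of the pyridone would cost. It concluded that the barrier would be very early and shallow, arising mainly from the motion of the protons.

B: What would that mean for the transition state?

A: The forecaster expected H3 to lead, with the pyridone's nitrogen-hydrogen bond polarized toward the alkoxide. It reasoned that an early step would leave H3 closer to N3 than to O9. N3-H3 should be moderately stretched, while O9-H3 should stay the longer of the two.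

B: Now the calculation. What stands behind its energies?

A: The source of geometries and energies is the neural network potential OrbMol v2. Unless something else is named, an energy here is an electronic energy from OrbMol v2 in the gas phase and a barrier is counted from the minimum at the reactant end of the path; at that end the molecules lie together as one complex. Only one starting conformer was followed.

B: How high is the barrier?

A: The calculation finds a 3.8 kcal/mol barrier. The blind forecast of 2.5 kcal/mol for the barrier lies 1.3 kcal/mol under the calculated value.

B: Take the bonds to H6 next.

A: The computed structures show N6-H6 at 1.04 Å at the reactant end of the path and N6-H6 at 1.11 Å at the transition state. On the oxygen side they show H6-O1 at 1.47 Å at the transition state and H6-O1 at 1.00 Å at the product end of the path. The Wiberg bond orders come from GFN2-xTB. For these bonds the calculation assigns a bond order of 0.68 for N6-H6 at the transition state and a bond order of 0.20 for H6-O1. Beside them stands a bond order of 1.38 for O1-C7.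

B: And the two bonds to H3?

A: They carry a bond order of 0.37 for N3-H3 and a bond order of 0.50 for O9-H3. On the nitrogen side the geometries give N3-H3 at 1.05 Å at the reactant end of the path and N3-H3 at 1.34 Å at the transition state. The forecast of 1.18 Å for N3-H3 is 0.16 Å shorter than the calculated value.

B: What about the oxygen side?

A: There the geometries give O9-H3 at 0.99 Å at the product end of the path and O9-H3 at 1.16 Å at the transition state. The forecast of 1.36 Å for O9-H3 is 0.20 Å longer than the calculated value. The potential was trained to reproduce ωB97M-V/def2-TZVPD. The energy of the saddle point was lowered by three tenths of a kcal/mol, a correction fitted to DFT on steps of this kind.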